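`CC(C)(C)[N+:6](O)([O-:3])[CH3:7]`

In both reactants the nitrogen N6 carries a formal positive charge and four substituents: the methyl carbon C7, a hydroxyl group, the oxide oxygen O3 with its formal negative charge, and one further group. The tert-butyl member is `CC(C)(C)[N+:6](O)([O-:3])[CH3:7]`, and its reaction as drawn is `CC(C)(C)[N+:6](O)([O-:3])[CH3:7]>>CC(C)(C)[N:6](O)[O:3][CH3:7]`. The vinyl member is `C=C[N+:6](O)([O-:3])[CH3:7]`, giving `C=C[N:6](O)[O:3][CH3:7]`. Between reactant and product the bond C7-O3 forms and the bond C7-N6 breaks, and the formal charges on N6 and O3 are gone in the product. The one change in the pair is the group on N6. It therefore sits directly on an atom that gives up a bond, next to O3, and two bonds away from the migrating carbon.

From the structures alone, the forecaster reasoned that the positive charge on nitrogen would be discharging at the saddle point while nitrogen acquires a lone pair. It thought that the saturated tert-butyl group would support the cationic nitrogen of the reactant and would thereby work against a saddle point where that charge fades. The vinyl group was thought to offer the cationic nitrogen no such support, and the forecaster expected it to conjugate with the electron density developing on nitrogen. Some relief of the tightly substituted nitrogen in the tert-butyl member was expected to help, but the forecaster judged that the conjugative effect would outweigh it. It therefore expected the vinyl member to have the lower barrier, by a moderate margin.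

A word on conventions comes before any energy: barriers are counted from the reactant as the data set optimised it on its own; unless something else is named they are given in electronic energy, in the gas phase, at B3LYP-D3/TZVP. The energies are the RGD1 data set's own, at B3LYP-D3/TZVP; the set assigned each saddle point to its reaction with a trained classifier and reports no path followed from any of them at a DFT level; bond orders and charges are ours, at B3LYP-D3(BJ)/def2-SVP on the data set's geometries. As to which member: the blind forecast that the vinyl member would have the lower barrier holds: the barrier in electronic energy at B3LYP-D3/TZVP in the gas phase (above the reactant as the data set optimised it on its own) for the vinyl member, 62.7 kcal/mol, is lower than that for the tert-butyl member, 65.8 kcal/mol. The size of the separation is a separate matter, and here the blind forecast of 3.0 kcal/mol for the gap by which the vinyl member would lie below the other, both barriers taken in electronic energy at B3LYP-D3/TZVP in the gas phase (above the reactant as the data set optimised it on its own), came out 0.1 kcal/mol too small, which counts as a hit. Stated from one member to the other, the barrier in electronic energy at B3LYP-D3/TZVP in the gas phase (above the reactant as the data set optimised it on its own) of the tert-butyl member lies 3.1 kcal/mol above that of the vinyl member.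

The two saddle points can now be set side by side. For what follows, bond orders are Wiberg bond orders in the IAO basis and charges are IAO charges, at B3LYP-D3(BJ)/def2-SVP on the data set's geometries. The substituent stands on N6. The atom to ask about at once is that nitrogen, and in the calculation the charge on N6 at the transition state of the tert-butyl member, 0.19 e, is more negative than that at the transition state of the vinyl member, 0.23 e. For the two changing bonds and the other two reacting atoms, the two members are about the same in the C7-O3 distance, the C7-N6 distance, the charge on C7 and the charge on O3, all at the transition state. On the position of the saddle point between the two sides, the transition state is central in both members. What remains is the product side, where the varied group stands on a neutral nitrogen in both drawn structures: the reaction energy in electronic energy at B3LYP-D3/TZVP in the gas phase (between the molecules of the two sides, each as the data set optimised it on its own) for the tert-butyl member, -2.3 kcal/mol, is higher than that for the vinyl member, -5.0 kcal/mol.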